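What did the forecaster have in hand, and what was missing? It had the two drawn molecules, the list of bonds that change, the method and the question. It had no energy, no length, no bond order. The whole step is `C[C:4](=[CH2:5])/[CH:6]=[CH:7]/Cl.N#C/[CH:9]=[CH:8]/Cl>>C[C:4]1=[CH:6][C@H:7](Cl)[C@H:8](Cl)[C@@H:9](C#N)[CH2:5]1`, and partner A is `[CH2:5]=[C:4](C)/[CH:6]=[CH:7]/Cl`, which bears C4, C5, C6 and C7, and partner B is `N#C/[CH:9]=[CH:8]/Cl`, which bears C8 and C9. From the drawing alone one reads this: C4 bears a methyl group, C5 is a bare methylene end, C7 bears a chlorine. On the other molecule C9 bears the cyano group and C8 a chlorine. C5-C9 forms and C7-C8 forms, and a six-membered ring is the result. C4-C6 rises to a double bond. C5-C4 drops to a single bond, and the same holds for C6-C7 and for C9-C8.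

How did the reasoning go from there? The forecaster reasoned that the carbon next to the cyano-bearing one would be the best place for attack, and that the methylene end would be the richest end of the four-carbon unit. It reasoned that this orientation joins other pairs of atoms, so some polar help should be missing. The forecaster thought that two chlorine-bearing carbons meeting would add to the cost, and it expected a barrier above that of a well-paired addition. For the lengths, the forecaster argued that the bond from the bare methylene end to the cyano-bearing carbon should be the tighter of the two partial bonds. The bond between the two chlorinated carbons was expected to stay the wider one. The forecaster judged that such a barrier and such partial bonds should place the saddle point midway, so it guessed a central transition state.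

What has to be known before any of this can be weighed? To begin with, whether there is a proper saddle point. The optimised structure is exo, its reacting atoms form a ring of six, and it has a single imaginary frequency of 524i cm-1.

Next, how wide is each gap there? The calculation finds C5-C9 measuring 2.30 Å at the transition state. The forecast of 2.18 Å for C5-C9 came out 0.12 Å too short, which counts as a hit. The other gap appears as C7-C8 measuring 2.18 Å. On this second distance, the forecast of 2.36 Å for C7-C8 came out 0.18 Å too long. The guess that C5-C9 would be the tighter partial bond and C7-C8 the wider does not hold: the order is the reverse.

Which way does charge go between the two molecules? That needs definitions: by bond order is meant the Wiberg bond order in the IAO basis, by charge the IAO charge, at B3LYP-D3(BJ)/def2-SVP. In the computed structure, partner A has given up 0.12 e of charge at the transition state. The orbital energies bear on the same question, and the gap from the HOMO of partner A to the LUMO of partner B at B3LYP-D3(BJ)/def2-SVP, 4.4 eV, is smaller than the gap from the HOMO of partner B to the LUMO of partner A at B3LYP-D3(BJ)/def2-SVP, 6.7 eV.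

How high is the climb? Here a convention is needed: the level is ωB97M-V/def2-TZVP//B3LYP-D3(BJ)/def2-SVP in the gas phase and the energies are given in electronic energy, unless something else is named; a barrier is counted from the separated molecules. At the level of the geometry the cost can be taken apart: the 20.7 kcal/mol of electronic energy to distort partner A, the 11.9 kcal/mol of electronic energy to distort partner B and the electronic interaction energy of -18.6 kcal/mol between them add up to the barrier of 14.0 kcal/mol in electronic energy above the separated molecules at B3LYP-D3(BJ)/def2-SVP in the gas phase. The energy refined on that geometry yields a barrier of 20.6 kcal/mol in electronic energy above the separated molecules at ωB97M-V/def2-TZVP//B3LYP-D3(BJ)/def2-SVP in the gas phase. The blind forecast of 25.0 kcal/mol for the barrier in electronic energy above the separated molecules at ωB97M-V/def2-TZVP//B3LYP-D3(BJ)/def2-SVP in the gas phase came out 4.4 kcal/mol too high. Beyond the saddle point lies the ring, with a reaction energy in electronic energy between the separate, relaxed molecules of the two sides at ωB97M-V/def2-TZVP//B3LYP-D3(BJ)/def2-SVP in the gas phase that comes to -47.7 kcal/mol.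

Finally, how far along is the bonding at the saddle point? Bond orders speak to that. For one new bond, C5-C9 has made 34% of its change in bond order at the transition state, and for the other, C7-C8 has made 38% of its change in bond order. On average the two forming bonds stand at 36% of their change in bond order. As to where the saddle point sits on the way, the blind forecast that the transition state would be central does not hold: the saddle point is early.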